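`[Pd+:4]<-1([CH2:3][CH2:1]c2cc([nH]c2Br)C(Nc2nc3c(s2)cc(cc3)C(NO)=O)=O)<-[n:6]2c(cccc2)C2=[N:2]1C(C)(C)CO2`

A: The bromopyrrole, its amide link and the benzothiazole tail with its hydroxamic acid group come through the step untouched, and the chelate stays on the metal.

B: Here is the step, with the chain C3-C1 on the metal and the ring attached at C1. `[Pd+:4]<-1([CH2:3][CH2:1]c2cc([nH]c2Br)C(Nc2nc3c(s2)cc(cc3)C(NO)=O)=O)<-[n:6]2c(cccc2)C2=[N:2]1C(C)(C)CO2>>[PdH+:4]<-1<-2(<-[CH2:3]=[CH:1]1c1c(Br)[nH]c(c1)C(Nc1nc3c(cc(C(NO)=O)cc3)s1)=O)<-[n:6]1c(cccc1)C1OCC([N:2]2=1)(C)C`

A: In kind, the step is a beta-hydride elimination at cationic palladium.

B: What sits on the metal?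

A: In the starting complex Pd4 carries a pyridine-oxazoline.

B: Where do the figures come from?

A: Geometries and energies were obtained with OrbMol v2, a neural network potential.

B: At the start H1 and C1 are held by Pd4 in an agostic contact that is not drawn.

A: By the drawing, Pd4-H1 forms, and C1-H1 breaks; C1 joins Pd4 as part of the bound alkene.

B: At the start C3 stands across Pd4 from N6, at the end the former H1 from N2; rearranged forms were not examined.

A: The complex is a cation with one charge, taken without a counterion.

B: This is one step of the cycle, from a complex taken as already formed.

A: The forecaster saw the kind of step, the drawing and a short note on the start, and no number. It reasoned that much of the distortion had already been paid for, with the C1-H1 bond stretched and H1 near the metal, leaving only a short slide of H1 onto Pd4 as C1 moved in and the C3-C1 bond gained double-bond character. It judged that the positive charge made Pd4 strongly electrophilic, that the neutral chelate did little to relieve this, and that the agostic contact was therefore strong and the path to the hydride shallow. It weighed the electron-rich bromopyrrole on C1, which could stabilise the developing positive character and conjugate with the forming alkene, against the neighbouring bromine, which might twist the ring and limit that help. It dismissed the amide and benzothiazole tail as too remote to act through anything but weak electronics. It settled on a small barrier and a saddle that came late for the contact between metal and hydrogen, with H1 almost a true hydride and the bond to C1 substantially broken. It pictured both contacts kept in a tight kite shape.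

B: And the calculation?

A: OrbMol v2 was fitted to ωB97M-V/def2-TZVPD, and a small network trained at this level on similar steps corrected the electronic energies.

B: Zero-point energy is left out of the electronic energies, and a hydrogen moves in this step.

A: Energies are gas-phase electronic energy, counted from the starting form.

B: The step takes a climb of 2.3 kcal/mol to the saddle point.

A: The path started from a single starting conformer.

B: The guess of 5.0 kcal/mol for the barrier came out 2.7 kcal/mol too high.

A: One barrier of the step, forward or back, lies near the method's error.

B: End minus start is -0.1 kcal/mol, too little to call one the lower.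

A: Where does the moving hydrogen stand?

B: At the outset C1-H1 is 1.25 Å, at the top 1.71 Å. For C1-H1 in the transition state the guess stood at 1.48 Å, 0.23 Å too short.

A: Pd4-H1 is 1.54 Å at the top and 1.51 Å at the finish. On Pd4-H1 in the transition state the forecaster gave 1.61 Å, which is 0.07 Å too long.

B: And the frame around it?

A: At the outset Pd4-C1 is 2.26 Å, at the top 2.24 Å. Pd4-C3 reads 2.07 Å at the top, against 1.99 Å at the outset and 2.18 Å at the finish.

B: At the outset C3-C1 is 1.47 Å, at the top 1.41 Å, at the finish 1.38 Å.

A: At the top Pd4-N2 reads 2.15 Å; it is 2.07 Å at the outset and 2.23 Å at the finish. At the outset Pd4-N6 is 2.18 Å, at the top 2.14 Å, at the finish 2.10 Å.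

B: At the top the angle N6-Pd4-H1 is 97°, at the finish 91°.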